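I begin with the azomethine imine partner, `C[N+:3](=[CH2:1])[N-:4]C(=O)C(F)(F)F`. N3 carries a methyl group and a double bond to C1, a methylene end. N3 has the formal plus charge. N4 has the formal minus charge and carries a carbonyl group that bears a trifluoromethyl group. Now the other partner, `C[C:5]#[CH:7]`. C5 carries a methyl group. C7 is the terminal carbon and carries one hydrogen. I write the whole step down as drawn: `C[N+:3](=[CH2:1])[N-:4]C(=O)C(F)(F)F.C[C:5]#[CH:7]>>C[N:3]1[CH2:1][CH:7]=[C:5](C)[N:4]1C(=O)C(F)(F)F`.

As drawn, from left to right, this step is a 1,3-dipolar cycloaddition of an azomethine imine to an alkyne.

I read the bonds off the drawing. Two bonds form: C1-C7 and N4-C5. C1-N3 drops to a single bond. C7-C5 is drawn triple on the left and double on the right. The product holds a five-membered ring of N3, C1, C7, C5 and N4. C5 keeps its methyl group and now sits on N4. C7 keeps its hydrogen and now sits on C1.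

The saddle point and the minima on both sides were optimised at B3LYP-D3(BJ)/def2-SVP. Each other level here is a single point on those geometries. I have three questions. How high is the barrier at the geometry's own level? How far does that number differ when the basis set changes? How far does it differ when the dispersion term goes, and when the functional changes?

I settle the convention now: The setting, unless another is named: electronic energy, B3LYP-D3(BJ)/def2-SVP, the gas phase, with a barrier measured from the separated molecules. The calculation gives a barrier of 5.0 kcal/mol in electronic energy above the separated molecules at B3LYP-D3(BJ)/def2-SVP in the gas phase. For the whole step I note a reaction energy that comes to -61.0 kcal/mol in electronic energy between the separate, relaxed molecules of the two sides at B3LYP-D3(BJ)/def2-SVP in the gas phase.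

Basis sets next, with the functional held. I take a barrier of 3.2 kcal/mol in electronic energy above the separated molecules at B3LYP-D3(BJ)/6-31G(d)//B3LYP-D3(BJ)/def2-SVP in the gas phase. Beside it stands a reaction energy that comes to -61.7 kcal/mol in electronic energy between the separate, relaxed molecules of the two sides at B3LYP-D3(BJ)/6-31G(d)//B3LYP-D3(BJ)/def2-SVP in the gas phase. In electronic energy in the gas phase, the change from B3LYP-D3(BJ)/def2-SVP to B3LYP-D3(BJ)/6-31G(d)//B3LYP-D3(BJ)/def2-SVP lowers the barrier, counted from the separated molecules, by 1.8 kcal/mol.

Another basis set, same functional. Here I get a barrier of 9.3 kcal/mol in electronic energy above the separated molecules at B3LYP-D3(BJ)/def2-TZVP//B3LYP-D3(BJ)/def2-SVP in the gas phase. The step as a whole has a reaction energy that comes to -51.7 kcal/mol in electronic energy between the separate, relaxed molecules of the two sides at B3LYP-D3(BJ)/def2-TZVP//B3LYP-D3(BJ)/def2-SVP in the gas phase. In electronic energy in the gas phase, the change from B3LYP-D3(BJ)/def2-SVP to B3LYP-D3(BJ)/def2-TZVP//B3LYP-D3(BJ)/def2-SVP raises the barrier, counted from the separated molecules, by 4.3 kcal/mol.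

Now I remove the dispersion term from the geometry's own level. That leaves a barrier of 12.6 kcal/mol in electronic energy above the separated molecules at B3LYP/def2-SVP//B3LYP-D3(BJ)/def2-SVP in the gas phase. The two sides then stand at a reaction energy that comes to -53.4 kcal/mol in electronic energy between the separate, relaxed molecules of the two sides at B3LYP/def2-SVP//B3LYP-D3(BJ)/def2-SVP in the gas phase. At B3LYP-D3(BJ)/def2-SVP, in electronic energy, the D3(BJ) dispersion term lowers the barrier, counted from the separated molecules, by 7.6 kcal/mol.

Next I change the functional and keep the basis set of the geometry's own level. This level has a barrier of 8.2 kcal/mol in electronic energy above the separated molecules at ωB97X-D/def2-SVP//B3LYP-D3(BJ)/def2-SVP in the gas phase. For the two sides I note a reaction energy that comes to -66.9 kcal/mol in electronic energy between the separate, relaxed molecules of the two sides at ωB97X-D/def2-SVP//B3LYP-D3(BJ)/def2-SVP in the gas phase. In electronic energy in the gas phase, the change from B3LYP-D3(BJ)/def2-SVP to ωB97X-D/def2-SVP//B3LYP-D3(BJ)/def2-SVP raises the barrier, counted from the separated molecules, by 3.2 kcal/mol.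

One level remains, and it differs from the geometry's own in functional and in basis set. I write down a barrier of 11.6 kcal/mol in electronic energy above the separated molecules at M06-2X/def2-TZVP//B3LYP-D3(BJ)/def2-SVP in the gas phase. With it goes a reaction energy that comes to -55.8 kcal/mol in electronic energy between the separate, relaxed molecules of the two sides at M06-2X/def2-TZVP//B3LYP-D3(BJ)/def2-SVP in the gas phase. In electronic energy in the gas phase, the change from B3LYP-D3(BJ)/def2-SVP to M06-2X/def2-TZVP//B3LYP-D3(BJ)/def2-SVP raises the barrier, counted from the separated molecules, by 6.6 kcal/mol.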